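Which end of the nitrogen chain in `C/N=[N+](\C)[N-]c1cccc(F)c1` bonds to the bromine-bearing carbon of `C#CBr`? Let us write both partners on the board with their labels: `C/[N:8]=[N+:5](\C)[N-:2]c1cccc(F)c1` and `Br[C:6]#[CH:1]`. The chain runs N8, N5, N2. N8 carries a methyl group and a double bond to N5; N5 carries the second methyl group and the formal positive charge; N2 carries the formal negative charge and the fluorinated aryl ring. On the other partner, C6 bears the bromine, C1 bears the hydrogen, and a triple bond joins them.

Two ends of a chain meet two ends of a triple bond, and that gives two ways to close a ring. On path 1, `C/[N:8]=[N+:5](\C)[N-:2]c1cccc(F)c1.Br[C:6]#[CH:1]>>C[N:8]1[N:5](C)[N:2](c2cccc(F)c2)[C:6](Br)=[CH:1]1`, N8-C1 and N2-C6 form. The aryl-bearing nitrogen meets the bromine-bearing carbon here, and the methyl-bearing end nitrogen meets the hydrogen-bearing carbon. On path 2, `C/[N:8]=[N+:5](\C)[N-:2]c1cccc(F)c1.Br[C:6]#[CH:1]>>C[N:8]1[N:5](C)[N:2](c2cccc(F)c2)[CH:1]=[C:6]1Br`, N8-C6 and N2-C1 form, and the pairs are the other way round. Both routes end in a five-membered ring, and in both N8-N5 drops to a single bond and C1-C6 drops to a double bond. Around the ring we read N8, N5, N2, C6, C1 on path 1 and N8, N5, N2, C1, C6 on path 2. In `C[N:8]1[CH:1]=[C:6](Br)[N:2](c2cccc(F)c2)[N:5]1C` the bromine-bearing carbon is bonded to N2, and in `C[N:8]1[C:6](Br)=[CH:1][N:2](c2cccc(F)c2)[N:5]1C` it is bonded to N8.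

That leaves four questions on the board. How is charge spread over C1 and C6 at each saddle point? How high is the barrier on each path? How evenly do the two new bonds of a path advance? And what does each product come to in energy?

For the charges and the progress of the bonds, by bond order is meant the Wiberg bond order in the IAO basis, by charge the IAO charge, at B3LYP-D3(BJ)/def2-SVP. We now follow each path to its saddle point, where the reacting atoms form a ring of five atoms. The calculation places both saddle points on the same footing: the transition state is early in both paths. Start with path 1, where the two carbons show a charge of -0.20 e on C1 at the transition state of path 1 and a charge of -0.21 e on C6. On path 2 the same pair of carbons shows a charge of -0.17 e on C6 at the transition state of path 2 and a charge of -0.22 e on C1.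

Now the heights of the two saddle points. The level is ωB97M-V/def2-TZVP//B3LYP-D3(BJ)/def2-SVP in the gas phase and the energies are given in electronic energy, unless something else is named; a barrier is counted from the separated molecules. Placed side by side, the barrier in electronic energy above the separated molecules at ωB97M-V/def2-TZVP//B3LYP-D3(BJ)/def2-SVP in the gas phase on path 1, 15.2 kcal/mol, and that on path 2, 14.9 kcal/mol, are about the same. The barrier in electronic energy above the separated molecules at ωB97M-V/def2-TZVP//B3LYP-D3(BJ)/def2-SVP in the gas phase of path 2 and that of path 1 lie 0.3 kcal/mol apart, which counts as about the same. On the question we began with, path 2 and path 1 lie too close to name a winner.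

What sets the two transition states apart? One shared feature goes on the board once: the two paths are about the same in the mean share of their change in bond order that the two forming bonds have made, the charge on N8 and the charge on N2, all at the transition state. Now the evenness of the two new bonds. The synchronicity at the transition state of path 1, 0.82, is smaller than that at the transition state of path 2, 0.95. For path 2 in particular, at the transition state of path 2, N8-C6 and N2-C1 are about equally far along.

That leaves the two rings, with the bromine in different positions. The reaction energy in electronic energy between the separate, relaxed molecules of the two sides at ωB97M-V/def2-TZVP//B3LYP-D3(BJ)/def2-SVP in the gas phase on path 1, -60.4 kcal/mol, is higher than that on path 2, -62.3 kcal/mol. A final pair of barriers goes on the board: the barrier in electronic energy above the separated molecules at B3LYP-D3(BJ)/def2-SVP in the gas phase on path 1, 11.0 kcal/mol, and that on path 2, 11.2 kcal/mol, are about the same.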